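`Brc1ccc(-[c:1]2ccc[c:10]([O:7][CH2:3][CH:5]=[CH2:6])[cH:9]2)cc1`

I start with what sits on the reacting atoms. C10 is a ring carbon and carries O7. O7 carries C3, a methylene end. C3 is joined to C5, and C5 is double-bonded to the terminal carbon C6. So an allyl group hangs on the oxygen. C9 is the ring carbon next to C10, and it bears a hydrogen. On its other side sits C1, which carries the bromophenyl group. I write the step out: `Brc1ccc(-[c:1]2ccc[c:10]([O:7][CH2:3][CH:5]=[CH2:6])[cH:9]2)cc1>>Brc1ccc([C:1]2=CC=C[C:10](=[O:7])[C@@H:9]2[CH2:6][CH:5]=[CH2:3])cc1`.

Now the bonds. C9-C6 forms. O7-C3 breaks. C10-O7 rises to a double bond, the carbonyl of the product. C3-C5 rises to a double bond. C5-C6 drops to a single bond. C9-C10 and C1-C9 drop to single bonds. The carbon ring stays closed, now as a dienone. At the transition state six of the labelled atoms form a ring with a boat shape: C9, C10, O7, C3, C5 and C6. C1 lies outside it, and with it the changing bond C1-C9.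

What would one expect from the structures alone? The forecaster reasoned that the allyl group would shift from oxygen to C9 in a concerted step. A pericyclic step of this kind should pass through a single transition state. The ring should lose its aromatic character on the way to the dienone. The forecaster judged that this would leave the step roughly thermoneutral to somewhat uphill. That should push the transition state toward the central region. The developing carbonyl at C10 should assist the breaking of O7-C3. The forecaster argued that C9-C6 would form at a carbon giving up ring stabilisation, so bond breaking should lead. The forecaster reasoned that the barrier should be a typical one for this shift in an aryl ether, plus a penalty for the boat.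

Now I need numbers, so I fix my terms: unless something else is named, an energy here is an electronic energy at B3LYP-D3(BJ)/def2-SVP in the gas phase, and a barrier is counted from the minimum at the reactant end of the path. Also, by bond order is meant the Wiberg bond order in the IAO basis, by charge the IAO charge.

How many stages are there? The blind forecast that the path would run in one stage holds: the path has a single stage.

I look at two distances on the way up: C9-C6 and O7-C3. 27% into the stretch of the path in which the bonds change, the electronic energy at B3LYP-D3(BJ)/def2-SVP in the gas phase stands at 29.8 kcal/mol above the minimum at the reactant end of the path; C9-C6 is 2.52 Å long (bond order 0.10), O7-C3 is 1.85 Å long (0.61).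

Where does the transition state lie? The transition state comes at 55% of the stretch of the path in which the bonds change. And its height? The calculation gives a 36.7 kcal/mol barrier in electronic energy above the minimum at the reactant end of the path at B3LYP-D3(BJ)/def2-SVP in the gas phase. On the same geometry, the calculation also arrives at a 43.9 kcal/mol barrier in electronic energy above the minimum at the reactant end of the path at ωB97M-V/def2-TZVP//B3LYP-D3(BJ)/def2-SVP in the gas phase. The blind forecast of 37.0 kcal/mol for the barrier in electronic energy above the minimum at the reactant end of the path at B3LYP-D3(BJ)/def2-SVP in the gas phase came out 0.3 kcal/mol too high, which counts as a hit.

Now its place between the two ends. The blind forecast that the transition state would be central holds: judged by how far the bond changes have come, the transition state is central.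

Past the summit I read the same two distances again. 74% into the stretch of the path in which the bonds change, the electronic energy at B3LYP-D3(BJ)/def2-SVP in the gas phase stands at 33.7 kcal/mol above the minimum at the reactant end of the path; C9-C6 is 2.03 Å long (bond order 0.59), O7-C3 is 2.36 Å long (0.11).

Do the two bonds change together or one after the other? I take each bond on its own. O7-C3 is half changed at 37% of the stretch of the path in which the bonds change. C9-C6 is half changed at 64% of that stretch. I go back to the saddle point once more. At the transition state, C9-C6 is less advanced than O7-C3. The blind forecast that O7-C3 would change before C9-C6 along the path holds: along the path O7-C3 changes before C9-C6.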